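`O=C[c:1]1o[n:8][c:7](O)[cH:2]1`

C1-N8, C1-C2, C7-C2 and C7-N8 are the bonds to track in `O=C[c:1]1o[n:8][c:7](O)[cH:2]1>>O=C[C:1]12O[N:8]1[C:7](O)=[CH:2]2`. A carbon-nitrogen bond forms, an aromatic carbon-carbon bond becomes a double bond, an aromatic carbon-carbon bond becomes a single bond, an aromatic carbon-nitrogen bond becomes a single bond, an aromatic carbon-oxygen bond becomes a single bond and an aromatic nitrogen-oxygen bond becomes a single bond: this pattern the step shares with the other members of its class, steps that start from one molecule, all from two public data sets, all recomputed alike. For the class it counts which bonds change and which of them share an atom, nothing else in the molecule; no member has more than 10 non-hydrogen atoms.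

The reactant is a five-membered isoxazole ring. Going round it, the atoms are C1, the ring oxygen, N8, C7 and C2, and the ring closes back to C1. C1 carries the formyl group, C7 carries a hydroxyl group and C2 carries the one ring hydrogen. N8 has no substituent. In the Kekulé form, C1-C2 and C7-N8 are the two double bonds of the ring. One bond forms, C1-N8, between two ring atoms that the ring oxygen already links, and no bond breaks. C1-C2 drops to a single bond, C7-N8 drops to a single bond, and C7-C2 rises to a double bond. What is new in the product is a fused bicycle whose two rings share C1-N8: a three-membered ring of C1, the oxygen and N8, and a four-membered ring of C1, C2, C7 and N8. C1 now bears four single bonds, to the formyl carbon, C2, the oxygen and N8. N8 now bears three single bonds, to C1, C7 and the oxygen.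

On geometries from B3LYP-D3(BJ)/def2-SVP throughout: electronic energies in the gas phase, with barriers from the minimum at the reactant end of the path. This step's barrier reads 99.1 kcal/mol at B3LYP-D3(BJ)/def2-SVP and 94.7 kcal/mol at ωB97M-V/def2-TZVP, a move by -4.4 kcal/mol. Its class, 33 steps computed alike, has a median of -3.3 kcal/mol for that change, with eight of ten from -4.0 kcal/mol to -2.8 kcal/mol: this step lies under the lower end of that span. For a next step computed alike expect the barrier at ωB97M-V/def2-TZVP within 0.7 kcal/mol of its barrier at B3LYP-D3(BJ)/def2-SVP plus the class's median: the sum lay that near in eight of ten or more of the steps counted. This step's own barriers, 99.1 kcal/mol at B3LYP-D3(BJ)/def2-SVP and 94.7 kcal/mol at ωB97M-V/def2-TZVP, differ by 4.4 kcal/mol; once the median is added the distance is 1.1 kcal/mol (the sum: 95.8 kcal/mol): outside the allowance. The 33 steps counted include this step.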